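The bonds to be broken and made are read from the labelled reaction `C[C@H:7]1[CH:4]=[C:6](C(F)(F)F)[CH2:3][S:1]1(=O)=O>>C/[CH:7]=[CH:4]\[C:6](C(F)(F)F)=[CH2:3].O=[S:1]=O`: C7-S1 breaks, C3-S1 breaks, C7-C4 rises to a double bond, C6-C3 rises to a double bond, and C4-C6 drops to a single bond. As drawn, from left to right, this step is a cheletropic loss of sulfur dioxide from a 3-sulfolene to a diene. The reactant `C[C@H:7]1[CH:4]=[C:6](C(F)(F)F)[CH2:3][S:1]1(=O)=O` is a five-membered ring of one sulfur atom and four carbon atoms. Its sulfur, S1, carries two doubly bonded oxygen atoms and is joined to the ring carbons C7 and C3. C7 bears a methyl group and one hydrogen, and it is a stereocentre as drawn. C3 is a methylene carbon with two hydrogens. Between these two carbons lie C4 and C6, which share the one carbon-carbon double bond of the ring. C4 carries one hydrogen, and C6 carries the trifluoromethyl group. The two carbon atoms bound to S1 thus differ as drawn: C7 bears the methyl group, whereas C3 bears hydrogens alone and has the trifluoromethyl-bearing C6 as its neighbour. The neighbour of C7 is C4, with its single hydrogen. C7-S1 and C3-S1 both end at S1, so the ring opens and one molecule gives two. The sulfur atom leaves with its two oxygen atoms as sulfur dioxide, `O=[S:1]=O`. The four carbons remain connected in the sequence C3, C6, C4, C7, and they make up the diene `[CH2:3]=[C:6](/[CH:4]=[CH:7]\C)C(F)(F)F`. In this diene C3 is a methylene end, doubly bonded to C6. C6 keeps the trifluoromethyl group and is singly bonded to C4. C4 is doubly bonded to C7, and C7 keeps the methyl group and its hydrogen. The diene is drawn with the methyl group and C6 cis across the double bond between C7 and C4. C7 is a stereocentre in the reactant alone. Every substituent stays on the carbon that bears it in the reactant, and all three species as drawn are free of formal charges. Energies are electronic, at B3LYP-D3(BJ)/def2-SVP in the gas phase, counted from the minimum at the reactant end of the path; how far a bond has come means the share made of its change in Wiberg bond order between the path's two ends. The barrier comes to 23.8 kcal/mol, the reaction energy to +1.1 kcal/mol. The saddle point in numbers: C7-S1 2.42 Å (bond order 0.29) and C3-S1 2.33 Å (bond order 0.34). There the two breaking bonds have come 59% of their way on the mean; in its class, 408 steps computed alike, the median is 54% and eight of ten lie between 50% and 58%: this step lies at the upper edge of that span, within a point of its end. Up to a reaction energy of +1.1 kcal/mol, their median, these steps make up the half with the lower reaction energies, with saddle points at a median of 54%; the other half at 55%: within a point of each other: in this class the two halves do not part; this step is of the half with the lower reaction energies. Beside two other classes computed alike, from the most downhill on, each with its median reaction energy and the median of how far the bonds have come at its saddle points: 233 steps of the kind a 1,3-dipolar cycloaddition of a diazo compound to an alkyne: -44.0 kcal/mol, 27%; 32 steps of the kind a cycloreversion of a primary ozonide to a carbonyl oxide and a carbonyl compound: -10.1 kcal/mol, 54%; this step's own class, 408 steps: +1.1 kcal/mol, 54%. On a next step of this step's class allow for 4 points to either side of the class's median: eight of ten or more of its steps lie within that. On the same geometries the more reliable ωB97M-V/def2-TZVP gives this step a barrier of 38.5 kcal/mol and a reaction energy of +13.2 kcal/mol. At ωB97M-V/def2-TZVP the median reaction energy for this step's class would be about +14 kcal/mol in place of +1.1 kcal/mol.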